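A: In `[H]/N=[C:5](\N)[N:6](O)N/[CH:8]=[N:7]\C` a hydroxy group sits on N6, and in `[H]/N=[C:5](\N)[N:6](N)N/[CH:8]=[N:7]\C` an amino group sits on the same atom. Everything else is drawn alike. C5 carries two further nitrogens besides N6, N6 leads through one more nitrogen to C8, and C8 is double-bonded to N7, which bears the methyl group.

B: Which bonds change?

A: N6-C8 forms, C5-N7 forms, N6-C5 breaks, and C8-N7 drops to a single bond. The product `[H]/N=[C:5](\N)[N:7](C)[C@H:8]1N[N:6]1O` has a three-membered ring made of C8, N6 and the nitrogen between them. At the transition state, N6, C8, N7 and C5 form a ring of four atoms.

B: So the varied group stands on an atom that loses one bond and gains another. What would one expect from that?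

A: The forecaster reasoned that the hydroxy group would draw density from N6 and weaken N6-C5. It reasoned that N6 would stay nucleophilic toward C8. The forecaster expected the hydroxy member to have the lower barrier, with the amino member above it by a stated gap. Barriers are counted from the minimum at the reactant end of the path; unless something else is named they are given in electronic energy, in the gas phase, at ωB97M-V/def2-TZVP//B3LYP-D3(BJ)/def2-SVP. The blind forecast that the hydroxy member would have the lower barrier does not hold: the barrier in electronic energy above the minimum at the reactant end of the path at ωB97M-V/def2-TZVP//B3LYP-D3(BJ)/def2-SVP in the gas phase for the amino member, 67.0 kcal/mol, is lower than that for the hydroxy member, 73.6 kcal/mol. Concerning the margin, the blind forecast of 2.0 kcal/mol for the gap by which the hydroxy member would lie below the other, both barriers taken in electronic energy above the minimum at the reactant end of the path at ωB97M-V/def2-TZVP//B3LYP-D3(BJ)/def2-SVP in the gas phase, came out 8.6 kcal/mol too large.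

B: And read from the amino member across to the hydroxy member?

A: The barrier in electronic energy above the minimum at the reactant end of the path at ωB97M-V/def2-TZVP//B3LYP-D3(BJ)/def2-SVP in the gas phase of the hydroxy member lies 6.6 kcal/mol above that of the amino member.

B: Now the transition states. The group sits on N6, and N6-C5 is the bond to look at. How long is it?

A: N6-C5 at the transition state of the amino member, 1.58 Å, is shorter than that bond at the transition state of the hydroxy member, 1.63 Å.

B: How far have the bonds come?

A: By bond order is meant the Wiberg bond order in the IAO basis, at B3LYP-D3(BJ)/def2-SVP. The two members are about the same in the N6-C8 distance, the C5-N7 distance, the share of its change in bond order that N6-C8 has made, the share of its change in bond order that C5-N7 has made and the share of its change in bond order that N6-C5 has made, all at the transition state.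

B: Which bond is further along within the hydroxy member?

A: N6-C8 is further along than C5-N7 at the transition state of the hydroxy member, and at the transition state of the hydroxy member, N6-C5 is less advanced than N6-C8. The optimised geometry has lengths of 1.45 Å for N6-C8 and 1.92 Å for C5-N7 and 1.63 Å for N6-C5 at the transition state of the hydroxy member.

B: And within the amino member?

A: At the transition state of the amino member, N6-C8 is further along than C5-N7, and N6-C8 is further along than N6-C5 at the transition state of the amino member. The computed saddle point has lengths of 1.46 Å for N6-C8 and 1.92 Å for C5-N7 and 1.58 Å for N6-C5 at the transition state of the amino member.

B: Where do these saddle points stand on the path, and where does the step end?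

A: Placed along the path, the transition state is central in both members. At the far end, the reaction energy in electronic energy between the minima at the two ends of the path at ωB97M-V/def2-TZVP//B3LYP-D3(BJ)/def2-SVP in the gas phase for the amino member, 8.3 kcal/mol, and that for the hydroxy member, 8.6 kcal/mol, are about the same.

B: What do the barriers come to at the level of the geometries?

A: The calculation has a barrier for the amino member of 70.2 kcal/mol in electronic energy above the minimum at the reactant end of the path at B3LYP-D3(BJ)/def2-SVP in the gas phase. Beside it stands a barrier for the hydroxy member of 77.3 kcal/mol in electronic energy above the minimum at the reactant end of the path at B3LYP-D3(BJ)/def2-SVP in the gas phase.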